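The forecaster saw the drawn structures and the bonds that change, and it saw no number of the calculation. The reaction as drawn is `[nH]1[cH:9][c:7](nc1NC(c1c(ccc(C(NC(C(C)(C)C)=O)=O)c1)Cl)=O)[O:1][CH2:6][CH:5]=[CH2:4]>>c1(Cl)c(C(NC2N[C@H:9]([C:7](=[O:1])N=2)[CH2:4][CH:5]=[CH2:6])=O)cc(cc1)C(=O)NC(C(C)(C)C)=O`. In the reactant, the five-membered ring holds two nitrogens and three carbons. C7 carries O1, and O1 carries the allyl group through C6, whose far terminus is C4. C9 is the ring carbon next to C7 and bears one hydrogen. In the product, C7 is a carbonyl carbon, C9 is a tetrahedral stereocentre bearing the allyl group through C4, and C5-C6 is the terminal double bond. C4-C9 forms and C6-O1 breaks. O1-C7 becomes double and C7-C9 drops to a single bond. C5-C6 becomes a double bond and C4-C5 becomes single. Read left to right, the step is the Claisen rearrangement of an allyl aryl ether.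

The forecaster reasoned that breaking up a benzene ring in this way would cost a great deal. It judged that the imidazole ring would be a much weaker aromatic system. It reasoned that C9 should behave like the nucleophilic end of an enamine. The forecaster argued that the ring nitrogen lone pair and the oxygen would enrich C9. It expected a well stabilised product with a strong carbonyl group. It concluded that the barrier should be lowered relative to an aryl ether. The forecaster assumed a transition state with bond breaking ahead of bond making. It reasoned that the ring should support a polarised cleavage of the allyl-oxygen bond. It expected C6-O1 to be stretched and C4-C9 to remain the longer of the two.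

Now the energies. Both geometries and energies stem from OrbMol v2 (a neural network potential). Throughout, the scale is gas-phase electronic energy, from the reactant-side minimum. For the climb to the saddle point, the calculation returns a barrier of 29.2 kcal/mol. The blind forecast of 27.0 kcal/mol for the barrier came out 2.2 kcal/mol too low. The step as a whole comes to a reaction energy of -15.3 kcal/mol, between the minima at either end. One initial conformer stands behind the barrier.

Next come the bonds. GFN2-xTB gave the Wiberg bond orders. The two bonds at C7 show a bond order of 1.25 for C7-C9 at the saddle point and a bond order of 1.40 for O1-C7. The two bonds at C5 show a bond order of 1.40 for C5-C6 and a bond order of 1.53 for C4-C5. The breaking bond shows a bond order of 0.41 for C6-O1. In the reactant the optimised structure shows C6-O1 of length 1.43 Å at the path's reactant end, and the saddle point has a C6-O1 separation of 1.95 Å in the transition structure. The forecast of 2.05 Å for C6-O1 lay 0.10 Å too long. The forming bond shows a bond order of 0.31 for C4-C9. The saddle point has a C4-C9 distance of 2.23 Å at the saddle, and the product has C4-C9 measuring 1.53 Å at the path's end. The blind forecast of 2.35 Å for C4-C9 in the transition state turned out 0.12 Å too long. The potential imitates ωB97M-V in def2-TZVPD. A fit to DFT on like steps lowered the energy of the saddle point by three tenths of a kcal/mol.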